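`COC(=O)C[C:5]#[N+:2][S-:9].C[C:1]#[C:8]C(F)(F)F>>COC(=O)C[c:5]1[n:2][s:9][c:1](C)[c:8]1C(F)(F)F`

`Fc1c(F)c(F)c([C:5]#[N+:2][S-:9])c(F)c1F.C[C:1]#[C:8]C(F)(F)F>>C[c:1]1[s:9][n:2][c:5](-c2c(F)c(F)c(F)c(F)c2F)[c:8]1C(F)(F)F`

The pair shown is made of two reactions of a single class: from left to right as drawn, a 1,3-dipolar cycloaddition of a nitrile sulfide to an alkyne each time.

The single change between the two structures is the group on C5: a (methoxycarbonyl)methyl group in the (methoxycarbonyl)methyl member, a pentafluorophenyl group in the pentafluorophenyl member. The left-hand side of each reaction holds two molecules. One is the nitrile sulfide, a chain of C5, N2 and S9 with a triple bond between C5 and N2, a formal positive charge on N2 and a formal negative charge on S9. The other, identical in both members, is the alkyne: its triple bond joins C1, which bears a methyl group, to C8, which bears a trifluoromethyl group. The right-hand side of each reaction is a single molecule with a five-membered ring that holds one sulfur atom and one nitrogen atom. Two bonds form, C5-C8 and S9-C1, and these close the ring. C5-N2 and C8-C1, triple bonds on the left-hand side, stand as ring bonds on the right-hand side, and the formal charges on N2 and S9 are gone. The changed group sits directly on C5, an atom whose bonds change, on both sides: on the left-hand side at the carbon end of the chain, on the right-hand side on a ring carbon. It is attached through its methylene carbon in the (methoxycarbonyl)methyl member and through a ring carbon in the pentafluorophenyl member.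

Reaction energies are ranked with their signs, the more negative being the lower, and not ranked at 1.0 kcal/mol or less apart; a reaction energy is, for both members, the difference between the separate, relaxed molecules of the two sides, left-hand side subtracted from right-hand side; the same structures, optimised at B3LYP-D3(BJ)/def2-SVP, are used for both kinds of energy, and the harmonic frequencies come from that level; the four reaction energies are computed at B3LYP-D3(BJ)/def2-SVP for the gas phase; free energy is meant at 298.15 K, with each molecule as an ideal gas at 1 atm; two molecules end as one in both reactions: translation and rotation are given up for vibration, a loss of entropy that the free energy counts and the electronic energy does not.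

In electronic energy, -86.3 kcal/mol is computed as the reaction energy of the (methoxycarbonyl)methyl member, -81.6 kcal/mol as that of the pentafluorophenyl member; the two differ by 4.7 kcal/mol, with the (methoxycarbonyl)methyl member the lower.

For the reaction energy in free energy the calculation returns -67.1 kcal/mol for the (methoxycarbonyl)methyl member and -65.4 kcal/mol for the pentafluorophenyl member: the (methoxycarbonyl)methyl member is lower in reaction energy by 1.7 kcal/mol.

Run the pentafluorophenyl member's reaction forwards and the (methoxycarbonyl)methyl member's backwards, on paper: the energy of that exchange is the pentafluorophenyl member's reaction energy less the (methoxycarbonyl)methyl member's.

The shifts from electronic energy to free energy are +19.2 kcal/mol (the (methoxycarbonyl)methyl member) and +16.2 kcal/mol (the pentafluorophenyl member); the difference between the two changes by 3.0 kcal/mol, from +4.7 kcal/mol to +1.7 kcal/mol.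

In this class, where 363 pairs of 281 reactions are counted, 0.3 kcal/mol is the median size of a difference's change, 16.9 kcal/mol that of a reaction energy's shift; in eight pairs out of ten the change is 0.8 kcal/mol or less; a lower member is named in electronic energy in 186 pairs; in free energy that member stays lower in 170, gives way in none, and the call is too close in 16; this pair was itself counted.

On a further pair from this class, estimate the difference in free energy by the one in electronic energy; eight times out of ten the two lie within 0.8 kcal/mol; the ranking is kept in 170 of 186 ranked pairs; the 0.3 kcal/mol of a difference compares with 16.9 kcal/mol for a reaction energy on its own: at least double; whether the harmonic treatment is right in itself, these counts do not say.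

Held against that rule, this pair's difference changes by 3.0 kcal/mol, outside the rule's 0.8 kcal/mol; the (methoxycarbonyl)methyl member stays the lower member, in electronic energy and in free energy.

How often such an estimate holds was counted on some computed cases of the class; for further cases it may hold less often.

With the geometries unchanged, a better level, ωB97M-V/def2-TZVP, gives electronic reaction energies of -91.7 kcal/mol for the (methoxycarbonyl)methyl member and -91.0 kcal/mol for the pentafluorophenyl member. By those values the two reaction energies are too close to rank. In free energy, by the same corrections as above, they become -72.5 kcal/mol for the (methoxycarbonyl)methyl member and -74.8 kcal/mol for the pentafluorophenyl member, so there the pentafluorophenyl member has the lower reaction energy, the reverse of the order found above.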